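Take `O=[N+]([O-])c1cccc(/[N:4]=[CH:7]/[CH:3]=[CH:6]\[CH3:2])c1>>O=[N+]([O-])c1cccc([NH:4]/[CH:7]=[CH:3]\[CH:6]=[CH2:2])c1` and start with what hangs on the reacting atoms. N4 carries a benzene ring with a nitro group in the meta position, and N4 is double-bonded to C7. C7 bears one hydrogen and is joined to C3. C3 is double-bonded to C6, and C6 carries C2, a methyl carbon. H2 is one of the three hydrogens on C2. The chain runs N4, C7, C3, C6, C2: five atoms, with the aryl ring at one end and the methyl group at the other. The nitro group and the ring are drawn the same on both sides of the arrow.

The step drawn here, read from left to right, is a [1,5] sigmatropic shift of hydrogen from a methyl group, cis to the imine carbon and facing the lone pair of nitrogen, to the nitrogen of a 1-azadiene, giving a dienamine.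

Read the two sides against each other and the bookkeeping is plain. H2-N4 forms and H2-C2 breaks. C2-C6 rises to a double bond, C3-C7 rises to a double bond, C6-C3 drops to a single bond and C7-N4 drops to a single bond. On the right, C2 is a methylene end with two hydrogens, and N4 holds the former H2 and still carries the aryl ring. No atom is added or lost: the two sides are isomers.

To put numbers on this step, two conventions come in. Unless something else is named, barriers are counted from the minimum at the reactant end of the path and given in electronic energy, in the gas phase, at B3LYP-D3(BJ)/def2-SVP. By bond order is meant the Wiberg bond order in the IAO basis. The path has a single stage.

The bonds to watch along the way are H2-N4 and H2-C2, and once 5% of the stretch of the path in which the bonds change lies behind, the electronic energy at B3LYP-D3(BJ)/def2-SVP in the gas phase has come to 9.4 kcal/mol above the minimum at the reactant end of the path; H2-N4 measures 1.89 Å (bond order 0.06), H2-C2 measures 1.10 Å (0.88).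

Where does the transition state lie? The transition state comes at 44% of the stretch of the path in which the bonds change.

How much does it cost to take H2 off C2 and hand it to N4? The calculation gives a barrier of 25.0 kcal/mol in electronic energy above the minimum at the reactant end of the path at B3LYP-D3(BJ)/def2-SVP in the gas phase. Beside that figure stands a barrier of 29.2 kcal/mol in electronic energy above the minimum at the reactant end of the path at ωB97M-V/def2-TZVP//B3LYP-D3(BJ)/def2-SVP in the gas phase.

Is this transition state early, central or late? Early or late is judged here by the bond orders: on average the two forming and breaking bonds have come 50% of their way at the transition state (early under 40%, late over 60%), which makes it central; the place on the way, in per cent of the stretch, is a second measure.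

Then go back to H2 and its two neighbours, N4 and C2: once 53% of the stretch of the path in which the bonds change lies behind, the electronic energy at B3LYP-D3(BJ)/def2-SVP in the gas phase has come to 21.9 kcal/mol above the minimum at the reactant end of the path; H2-N4 measures 1.20 Å (bond order 0.60), H2-C2 measures 1.53 Å (0.27).

The point at 53% of that stretch is not the path's end: its energy stands 21.9 kcal/mol above the minimum at the product end of the path. Next comes a reaction energy that comes to 0.0 kcal/mol in electronic energy between the minima at the two ends of the path at B3LYP-D3(BJ)/def2-SVP in the gas phase.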